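`CS[C:6](=[S:3])[O:8][CH2:5][C@@H:2](C)C(F)(F)F`

Which of the bonds H2-S3, H2-C2 and C5-O8 has to be made, and which have to be broken, in `CS[C:6](=[S:3])[O:8][CH2:5][C@@H:2](C)C(F)(F)F>>CS[C:6]([SH:3])=[O:8].C[C:2](C(F)(F)F)=[CH2:5]`? The step drawn here, read from left to right, is a Chugaev elimination. You have one bond to form, H2-S3, and two to break, H2-C2 and C5-O8. Now place those atoms in the reactant. What does C6 carry? It has S3 through a double bond, a second sulfur bearing a methyl group, and O8 through a single bond. From O8 the chain runs to the methylene carbon C5 and on to C2. And what sits at C2? Besides C5 it has H2, a methyl group and a trifluoromethyl group, so it is a stereocentre as drawn. Follow the chain C2, C5, O8, C6, S3 and you see that H2 passes from one end of it to the other. At the saddle point the reacting atoms H2, S3, C6, O8, C5 and C2 form a ring of six atoms. Three further bonds change in the same step: C2-C5 rises to a double bond, O8-C6 rises to a double bond, and C6-S3 drops to a single bond. What comes out? Two separate molecules. In `CS[C:6](=[O:8])[SH:3]`, C6 is a carbonyl carbon that keeps the sulfur with its methyl group, and S3 bears the former H2. In `[CH2:5]=[C:2](C)C(F)(F)F`, C2 bears the methyl and trifluoromethyl groups, C5 is the methylene end of the new double bond, and C2 is a stereocentre no longer.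

Barriers from the reactant at its lowest located minimum, in electronic energy, in the gas phase, on geometries optimised at B3LYP-D3(BJ)/def2-SVP. This step's barrier is 40.6 kcal/mol at B3LYP-D3(BJ)/def2-SVP and 45.8 kcal/mol at ωB97M-V/def2-TZVP: it moves by +5.2 kcal/mol. Among the 94 steps of its class computed alike the median move is +6.1 kcal/mol; between +5.3 kcal/mol and +7.6 kcal/mol lie eight of ten: this step lies under the lower end of that span. For a next step of this class computed alike: add the class's median to the barrier at B3LYP-D3(BJ)/def2-SVP and allow for 1.5 kcal/mol: in eight of ten or more of these steps the sum lay that near the barrier at ωB97M-V/def2-TZVP. For this step the sum is 46.7 kcal/mol and the barrier at ωB97M-V/def2-TZVP 45.8 kcal/mol: 0.9 kcal/mol apart, within the allowance; that allowance is the span's longer side: a step can lie beyond the nearer end of the span and within the allowance; without the median added the miss is 5.2 kcal/mol; this step is itself among the 94 steps counted.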